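We put the two drawings on the board, and the forecaster thought at once of a shift of one carbon across a small ring of reacting atoms. Let us read the structures ourselves. The reactant is `[H]/N=[C:4](/N)[CH2:2][C:6]1(N)C[NH:8]1`, the product `[H]/N=[C:4](/N)[NH:8]C[C:6](N)=[CH2:2]`. In the reactant C4 is bonded to the methylene carbon C2, C2 is bonded to C6, and C6 and N8 sit in a three-membered ring. In the product C4 is bonded to N8. Between the two drawings N8-C4 forms, C4-C2 breaks, N8-C6 breaks, and C6-C2 rises to a double bond. The reacting atoms form a ring of four atoms at the transition state.

Now the forecaster's reasoning. The forecaster reasoned that a four-centred arrangement of this kind should be costly, because the new bonds would overlap poorly with the breaking ones. It thought that several features should bring the cost down. The forecaster pictured C4 as an electrophilic centre, so that the lone pair on N8 would have something to reach for. The forecaster argued that the amino group on C6 could support positive character there as the ring bond to N8 lengthens. It reasoned that opening the small ring should make the product the more stable side, so that the transition state should not be very advanced. Weighing the penalty against these helps, the forecaster expected a barrier of intermediate height. The forecaster expected the forming bond to be long at the transition state and the breaking ring bond to be moderately stretched, and it expected the transition state to be central.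

We turn to the calculation, geometry before energy. The saddle point shows 1.85 Å for N8-C4 and 1.62 Å for C4-C2 and 2.19 Å for N8-C6 at the transition state. For the electronic side we need a convention: the bond orders are of Wiberg's kind, in the IAO basis and the charges are IAO charges, at B3LYP-D3(BJ)/def2-SVP on the data set's geometries. With that in hand, the calculation gives an N8-C4 bond order of 0.53 at the transition state, a C4-C2 bond order of 0.81 and an N8-C6 bond order of 0.21. On how much of its change each bond has made: N8-C4 has made 49% of its change in bond order, and C4-C2 has made 17% of its change in bond order. For the ring bond, N8-C6 has made 79% of its change in bond order. Over all of them, on average the three forming and breaking bonds stand at 48% of their change in bond order. The calculation also gives a synchronicity of 0.68 at the transition state.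

Now we need energies, and we say how they are meant: the level is B3LYP-D3/TZVP in the gas phase and the energies are given in electronic energy, unless something else is named; a barrier is counted from the reactant as the data set optimised it on its own. Bond orders and charges are ours, at B3LYP-D3(BJ)/def2-SVP on the geometries of the RGD1 data set; the energies are that set's own, at B3LYP-D3/TZVP; the set assigned the saddle point to this reaction with a trained classifier, and it reports no path followed from it at a DFT level. For the forward direction the calculation gives a barrier in electronic energy at B3LYP-D3/TZVP in the gas phase (above the reactant as the data set optimised it on its own) that comes to 60.1 kcal/mol. Between the two sides it gives a -18.5 kcal/mol reaction energy in electronic energy at B3LYP-D3/TZVP in the gas phase (between the molecules of the two sides, each as the data set optimised it on its own). For the way back it gives a reverse barrier in electronic energy at B3LYP-D3/TZVP in the gas phase (above the product as the data set optimised it on its own) that comes to 78.6 kcal/mol.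

We go through the items one by one. On the forming bond: the blind forecast of 2.00 Å for N8-C4 at the transition state is 0.15 Å longer than the calculated value and counts as a hit. On the ring bond: the forecast of 1.90 Å for N8-C6 is 0.29 Å shorter than the calculated value. On the position of the saddle point: the blind forecast that the transition state would be central holds: the transition state is central. On the barrier: the blind forecast of 40.0 kcal/mol for the barrier in electronic energy at B3LYP-D3/TZVP in the gas phase (above the reactant as the data set optimised it on its own) lies 20.1 kcal/mol under the calculated value.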